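How far does the barrier of this step depend on the kind of calculation, and what do I allow for on the next one like it?

Let us begin with the groups on the reacting atoms, read off the reaction as drawn: `C/[N:9]=[N+:6](\C)[N-:1]C.CC(=O)[C:7]#[CH:5]>>CC(=O)[C:7]1=[CH:5][N:9](C)[N:6](C)[N:1]1C`. As drawn, from left to right, this step is a 1,3-dipolar cycloaddition of an azimine to an alkyne.

The azimine `C/[N:9]=[N+:6](\C)[N-:1]C` is a chain of three nitrogen atoms, and each of them carries one methyl group: N9 stands at one end, N6 in the middle and N1 at the other end. N9 is joined to N6 by a double bond. N6 bears a formal positive charge and N1 a formal negative charge. The alkyne `[CH:5]#[C:7]C(C)=O` is a ketone with four carbon atoms, and its triple bond runs between C5 and C7. C5 is the end of the carbon chain and bears one hydrogen. C7 bears an acetyl group, whose carbonyl carbon stands directly on C7 and carries the oxygen and a methyl group.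

The two ends of the nitrogen chain meet the two ends of the triple bond. Two bonds form: N9-C5 joins the doubly bonded end of the chain to the carbon with the hydrogen, and N1-C7 joins the negatively charged end to the carbon with the acetyl group. N9-N6 drops to a single bond. C5-C7, a triple bond in the alkyne, stands as a double bond in the product. The product `CC(=O)[C:7]1=[CH:5][N:9](C)[N:6](C)[N:1]1C` holds a new five-membered ring of C7, C5, N9, N6 and N1, with no formal charge on any atom; C5 keeps its hydrogen, C7 its acetyl group and each nitrogen its methyl group.

Gas phase, electronic energies, barriers from the separated molecules; the geometries come from B3LYP-D3(BJ)/def2-SVP. This step's barrier reads 3.8 kcal/mol at B3LYP-D3(BJ)/def2-SVP and 11.0 kcal/mol at ωB97M-V/def2-TZVP, a move by +7.2 kcal/mol. That move has a median of +6.0 kcal/mol in its class (255 steps computed alike) and runs from +3.8 kcal/mol to +7.3 kcal/mol in eight of ten: this step lies inside that span. In eight of ten or more of these steps the class's median, added to the barrier at B3LYP-D3(BJ)/def2-SVP, gave the barrier at ωB97M-V/def2-TZVP to within 2.2 kcal/mol: on a next step of the class computed alike allow for that much. Held against this step: the sum, 9.8 kcal/mol, lies 1.2 kcal/mol from the barrier at ωB97M-V/def2-TZVP, 11.0 kcal/mol: inside the allowance.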